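Notes on one pair. The 3-nitrophenyl member is `O=[N+]([O-])c1cccc(S[C:2]([O:1][CH2:7][CH:3]=[CH2:6])=[S:8])c1>>O=[N+]([O-])c1cccc(S[C:2](=[O:1])[S:8][CH2:6][CH:3]=[CH2:7])c1`, and the 4-bromophenyl member is `Brc1ccc(S[C:2]([O:1][CH2:7][CH:3]=[CH2:6])=[S:8])cc1>>Brc1ccc(S[C:2](=[O:1])[S:8][CH2:6][CH:3]=[CH2:7])cc1`. Taken from left to right as drawn, the one reaction is a [3,3] rearrangement of an O-allylic thiono compound to the S-allylic thiolo compound, drawn as one step and so is the other.

Same in both: a central carbon C2 carrying O1, S8 and an unlabelled aryl sulfur, and a three-carbon allyl chain made of C7, C3 and C6. The left-hand side of each reaction is a single molecule, with C2 double-bonded to S8 and single-bonded to O1. O1 holds the chain at C7, and C3 and C6 share the double bond at the chain's end. The right-hand side is again a single molecule, with the chain on S8 through C6 and with C7 as the terminal methylene. For both reactions alike, S8-C6 is the new bond and O1-C7 is lost. C2-O1 rises to a double bond and S8-C2 drops to a single bond. In the chain, C7-C3 rises to a double bond and C3-C6 drops to a single bond.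

The one group changed is the aryl group on the unlabelled sulfur. The 3-nitrophenyl member has a nitro group meta to the ring carbon bearing that sulfur, and the 4-bromophenyl member has a bromine para to it. On each side, neither the nitro group nor the bromine stands on an atom whose bonds change or next to one; both sit out on the ring, beyond that sulfur.

For both members the reaction energy is taken between the reactant and the product, each at its lowest located minimum, right-hand side less left-hand side; only the kind of energy changes; level and medium stay B3LYP-D3(BJ)/def2-SVP and the gas phase; reactants and products keep the structures optimised at B3LYP-D3(BJ)/def2-SVP, where their harmonic frequencies are computed as well; a difference of 1.0 kcal/mol or less is too close to call; above that, the lower reaction energy is the more negative or less positive one; free energy is meant at 298.15 K, with each molecule as an ideal gas at 1 atm. The 3-nitrophenyl member has a reaction energy of -13.2 kcal/mol in electronic energy, the 4-bromophenyl member one of -12.0 kcal/mol; the difference comes to 1.2 kcal/mol, and the lower value belongs to the 3-nitrophenyl member. In free energy the reaction energy of the 3-nitrophenyl member is -14.5 kcal/mol and that of the 4-bromophenyl member -13.5 kcal/mol; neither is named as the lower, since 1.0 kcal/mol is too close to call. The difference, the 4-bromophenyl member's reaction energy less the 3-nitrophenyl member's, is itself a reaction energy: that of a formal exchange, the 4-bromophenyl member's reaction run forwards and the 3-nitrophenyl member's run backwards. The shifts from electronic energy to free energy are -1.3 kcal/mol (the 3-nitrophenyl member) and -1.5 kcal/mol (the 4-bromophenyl member); with its sign, the difference is +1.2 kcal/mol before and +1.0 kcal/mol after the change, 0.2 kcal/mol apart. For this class the count runs over 143 pairs, which draw on 121 reactions: signs aside, the median is 0.8 kcal/mol for a reaction energy's shift and 0.5 kcal/mol for a difference's change, and 1.2 kcal/mol bounds the change in eight pairs out of ten; of 64 pairs with a lower member in electronic energy, that member is still the lower in free energy in 47, the other one in 1, and the call is too close in 16; this pair was itself counted. On a further pair from this class, estimate the difference in free energy by the one in electronic energy; eight times out of ten the two lie within 1.2 kcal/mol; the ranking is kept in 47 of 64 ranked pairs; the 0.5 kcal/mol of a difference compares with 0.8 kcal/mol for a reaction energy on its own: larger, though not double; the accuracy of the harmonic treatment is not what these counts test. This pair: a change of 0.2 kcal/mol in the difference, within the 1.2 kcal/mol that covers eight pairs in ten; the 3-nitrophenyl member lies lower in electronic energy, while in free energy no lower member can be named.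

How often such an estimate holds was counted on some computed cases of the class; for further cases it may hold less often.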